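For the step `CC(=O)/[CH:1]=[N+:3](\C)[CH2-:6].C[C:7](CC#N)=[CH2:4]>>CC(=O)[C@H:1]1[N:3](C)[CH2:6][C@:7](C)(CC#N)[CH2:4]1`, how high is the barrier, and how far does the number differ from one level of theory to another?

C1-C4 and C6-C7 have to be made, no bond is broken, and C1-N3 and C4-C7 each drop to a single bond. C1 carries the acetyl group and N3 a methyl group, while C6 and C4 are the two methylene ends. C7 bears a methyl group and the arm that ends in the cyano group. C1, C4, C7, C6 and N3 make up the five-membered ring of the drawn product. As drawn, from left to right, this step is a 1,3-dipolar cycloaddition of an azomethine ylide to an alkene.

The saddle point, of endo shape and with the acetyl carbonyl group s-cis to the C1-N3 bond, and the minima on both sides were optimised at B3LYP-D3(BJ)/def2-SVP, and each other level here is a single point on those geometries. Two things are open. How high does the saddle point stand, and what do the other levels give for it?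

Unless something else is named, barriers are counted from the separated molecules and given in electronic energy, in the gas phase, at B3LYP-D3(BJ)/def2-SVP. The step has a 0.8 kcal/mol barrier at B3LYP-D3(BJ)/def2-SVP in the gas phase, in electronic energy, above the separated molecules. The two partners can also meet in a complex, and from that start the calculation gives an 8.4 kcal/mol barrier at B3LYP-D3(BJ)/def2-SVP in the gas phase, in electronic energy, above the complex of the two partners. Counted from the complex of the two partners the barrier in electronic energy at B3LYP-D3(BJ)/def2-SVP in the gas phase is 7.6 kcal/mol higher than counted from the separated molecules. One caution: in a basis of this size each partner borrows the other's basis functions once the two are close, which lowers the complex and the transition state by a few kcal/mol against the separated molecules (basis-set superposition).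

How do the two ends of the step stand against each other? The step comes with a -52.9 kcal/mol reaction energy at B3LYP-D3(BJ)/def2-SVP in the gas phase, in electronic energy, between the separate, relaxed molecules of the two sides.

Now the single points, one level after the other. What does PBE0-D3(BJ)/def2-TZVP give for the saddle point? The step has a 2.6 kcal/mol barrier at PBE0-D3(BJ)/def2-TZVP//B3LYP-D3(BJ)/def2-SVP in the gas phase, in electronic energy, above the separated molecules. With B3LYP-D3(BJ)/def2-SVP as the reference, PBE0-D3(BJ)/def2-TZVP//B3LYP-D3(BJ)/def2-SVP gives a barrier, counted from the separated molecules, that is 1.8 kcal/mol higher, in electronic energy in the gas phase. The two ends of the step stand apart by a -56.9 kcal/mol reaction energy at PBE0-D3(BJ)/def2-TZVP//B3LYP-D3(BJ)/def2-SVP in the gas phase, in electronic energy, between the separate, relaxed molecules of the two sides.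

The remaining level is ωB97X-D/def2-SVP, and the same two questions apply to it. For the saddle point the step has a 2.4 kcal/mol barrier at ωB97X-D/def2-SVP//B3LYP-D3(BJ)/def2-SVP in the gas phase, in electronic energy, above the separated molecules. With B3LYP-D3(BJ)/def2-SVP as the reference, ωB97X-D/def2-SVP//B3LYP-D3(BJ)/def2-SVP gives a barrier, counted from the separated molecules, that is 1.6 kcal/mol higher, in electronic energy in the gas phase. The two ends of the step stand apart by a -64.5 kcal/mol reaction energy at ωB97X-D/def2-SVP//B3LYP-D3(BJ)/def2-SVP in the gas phase, in electronic energy, between the separate, relaxed molecules of the two sides.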